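In `S1(CCC(N1c1cccc(C(=O)Nc2[c:2]c(OC[CH:6]=[CH2:7])c(C(O)=O)cc2)c1)=O)(=O)=O>>O1c2c(ccc([c:2]2[C@H:6](C1)[CH2:7])NC(c1cc(ccc1)N1C(=O)CCS1(=O)=O)=O)C(=O)O`, the one bond drawn as new is C6-C2, and no bond has to break. C2 is the radical carbon of the benzene ring, C6 is the inner alkene carbon of the allyl group, and C7 is its terminal methylene. The double bond C7-C6 falls to a single bond in the product, where the radical centre stands on C7. One ring neighbour of C2 carries the amide nitrogen, and the other carries the ether oxygen of the allyl group. The carboxylic acid group stands on the next ring carbon beyond that oxygen. As drawn, the step is a five-membered ring closure by an aryl radical on an allyl group. How close do C6 and C2 come at the saddle point, and how much of the double bond between C7 and C6 has changed there? The double bond of the allyl group appears with a C7-C6 separation of 1.32 Å in the path's first minimum. The geometry of the closure has C6-C2 measuring 2.39 Å in the transition structure, next to C7-C6 measuring 1.34 Å in the transition state. The finished ring has C6-C2 of length 1.52 Å at the path's product end, along with a C7-C6 separation of 1.49 Å at the product end. How high does the barrier lie, and where does the step stop? For the energies here, values are gas-phase electronic energy, counted from the reactant-side minimum. Energies and coordinates stem from the neural network potential OrbMol v2. The calculation shows a barrier that comes to 1.7 kcal/mol. The closure comes with a -38.5 kcal/mol reaction energy between the two end minima. One starting conformer underlies the barrier. The potential approximates ωB97M-V/def2-TZVPD.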